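Start with what you can read straight off the drawing: `CC(C)[C:7](=[O:8])[CH:4]=[C:6]=[O:9].C[C:2]#[CH:10]>>CC(C)[c:7]1[o:8][c:2](C)[cH:10][c:6](=[O:9])[cH:4]1`. C7 carries an isopropyl group and is double-bonded to O8. C4 bears one hydrogen and links C7 to C6. C6 is the ketene carbon, double-bonded to both C4 and O9. On the alkyne, C2 carries the methyl group and C10 carries the terminal hydrogen.

The step drawn here, read from left to right, is a [4+2] cycloaddition of an alpha-oxoketene with an alkyne to a 4H-pyran-4-one.

Two bonds form: O8-C2 joins the carbonyl oxygen to the methyl-bearing alkyne carbon, and C6-C10 joins the ketene carbon to the other alkyne carbon. The drawn product has a six-membered ring. That ring runs through O8, C2, C10, C6, C4 and C7, and O9 stays on C6 as a carbonyl oxygen.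

What would you expect from these structures alone? The forecaster reasoned that the ketene carbon C6 was strongly electrophilic. It reasoned that C10 was the more nucleophilic end of the alkyne and that the methyl group on C2 would stabilise positive character there. You would then expect C10 to attack C6 first. The forecaster expected O8 to capture the cationic character at C2 only afterwards. The forecaster concluded that C6-C10 should change before O8-C2. The forecaster judged that the oxygen closure would be a distinct second phase, so the path should run in two stages. The forecaster expected a central transition state. The forecaster thought that alkynes would be reluctant partners, but that the polar match with the alpha-oxoketene would keep the barrier in check.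

Now to the calculation. Barriers are counted from the complex of the two partners; unless something else is named they are given in electronic energy, in the gas phase, at B3LYP-D3(BJ)/def2-SVP. By bond order is meant the Wiberg bond order in the IAO basis.

Where does the transition state lie? The transition state lies at 31% of the stretch of the path in which the bonds change. Watch O8-C2 and C6-C10 at that saddle point. 31% into the stretch of the path in which the bonds change, the electronic energy at B3LYP-D3(BJ)/def2-SVP in the gas phase stands at 18.5 kcal/mol above the complex of the two partners; O8-C2 is 2.32 Å long (bond order 0.13), C6-C10 is 2.02 Å long (0.37).

How far have the two new bonds moved by then? The blind forecast that the transition state would be central does not hold: the two forming bonds have made 23% of their change in bond order at the transition state, on average: by that measure (under 40% early, over 60% late) it is early; where it lies on the way, in per cent of the stretch, is another measure.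

How high is the climb? The calculation finds a barrier in electronic energy above the complex of the two partners at ωB97M-V/def2-TZVP//B3LYP-D3(BJ)/def2-SVP in the gas phase that comes to 24.5 kcal/mol. Beside it stands a barrier in electronic energy above the complex of the two partners at B3LYP-D3(BJ)/def2-SVP in the gas phase that comes to 18.5 kcal/mol. The blind forecast of 23.0 kcal/mol for the barrier in electronic energy above the complex of the two partners at B3LYP-D3(BJ)/def2-SVP in the gas phase was 4.5 kcal/mol too high.

In what sequence do the two new bonds change? The blind forecast that C6-C10 would change before O8-C2 along the path holds: along the path C6-C10 changes before O8-C2. Here C6-C10 reaches half of its change at 41% of the stretch of the path in which the bonds change, while O8-C2 reaches half of its change at 62% of that stretch. As for the shape of the whole path, the blind forecast that the path would run in two stages does not hold: along the path the bonds change in one stage.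

Go on along the path and look again at O8-C2 and C6-C10. 99% into the stretch of the path in which the bonds change, the electronic energy at B3LYP-D3(BJ)/def2-SVP in the gas phase stands at 42.2 kcal/mol below the complex of the two partners; O8-C2 is 1.47 Å long (bond order 0.98), C6-C10 is 1.49 Å long (1.04). The point at 99% of that stretch is not the path's end: its energy stands 16.3 kcal/mol above the minimum at the product end of the path. The step as a whole has a reaction energy of -58.5 kcal/mol in electronic energy between the minima at the two ends of the path at B3LYP-D3(BJ)/def2-SVP in the gas phase.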